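Student: How high is the barrier for this hydrogen shift, and how much does the number depend on the level of theory that I quote?

Tutor: Let us begin with the structures as drawn. The reactant `NC=[C:7]=[CH:3][NH2:5]` is an allene with an amino group at each end. C7 is the central carbon of the allene and carries no hydrogen. C3 is one of the terminal carbons; it bears H3 and the amino nitrogen N5. In the product `N/C=[CH:7]\[C-:3]=[NH2+:5]` the former H3 sits on C7, C3 has a formal negative charge and N5 a formal positive one. So the bond C3-H3 breaks and the bond C7-H3 forms: the hydrogen moves from one carbon to its direct neighbour. As drawn, C3-C7 drops to a single bond and N5-C3 rises to a double bond. At the saddle point the atoms C3, C7 and H3 form a three-membered ring, while N5 stands outside that ring, attached to C3.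

The saddle point and the minima on both sides of it were optimised at B3LYP-D3(BJ)/def2-SVP; every other level is a single point on those geometries. Before any energy, the convention: what follows is electronic energy at B3LYP-D3(BJ)/def2-SVP in the gas phase wherever nothing else is named, with each barrier counted from the minimum at the reactant end of the path. How high is the climb at the geometry's own level? For this hydrogen shift the calculation finds a barrier of 55.7 kcal/mol in electronic energy above the minimum at the reactant end of the path at B3LYP-D3(BJ)/def2-SVP in the gas phase. Where does the product end lie? There the result is a reaction energy of 4.6 kcal/mol in electronic energy between the minima at the two ends of the path at B3LYP-D3(BJ)/def2-SVP in the gas phase.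

Now your second question: what do the other levels make of the same step? Take them one by one, starting with the level that keeps the basis set. It yields a barrier of 55.7 kcal/mol in electronic energy above the minimum at the reactant end of the path at B3LYP/def2-SVP//B3LYP-D3(BJ)/def2-SVP in the gas phase, and set against B3LYP-D3(BJ)/def2-SVP, B3LYP/def2-SVP//B3LYP-D3(BJ)/def2-SVP moves the barrier, counted from the minimum at the reactant end of the path, by 0.0 kcal/mol, which counts as about the same, both in electronic energy in the gas phase. Its value for the product end is a reaction energy of 5.1 kcal/mol in electronic energy between the minima at the two ends of the path at B3LYP/def2-SVP//B3LYP-D3(BJ)/def2-SVP in the gas phase.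

Next come the two levels with the other basis set. One of them returns a barrier of 56.5 kcal/mol in electronic energy above the minimum at the reactant end of the path at M06-2X/def2-TZVP//B3LYP-D3(BJ)/def2-SVP in the gas phase. As for the shift, set against B3LYP-D3(BJ)/def2-SVP, M06-2X/def2-TZVP//B3LYP-D3(BJ)/def2-SVP moves the barrier, counted from the minimum at the reactant end of the path, by 0.7 kcal/mol, which counts as about the same, both in electronic energy in the gas phase. With it goes a reaction energy of 6.6 kcal/mol in electronic energy between the minima at the two ends of the path at M06-2X/def2-TZVP//B3LYP-D3(BJ)/def2-SVP in the gas phase.

The remaining level has a barrier of 55.7 kcal/mol in electronic energy above the minimum at the reactant end of the path at ωB97M-V/def2-TZVP//B3LYP-D3(BJ)/def2-SVP in the gas phase, along with a reaction energy of 4.4 kcal/mol in electronic energy between the minima at the two ends of the path at ωB97M-V/def2-TZVP//B3LYP-D3(BJ)/def2-SVP in the gas phase. For its shift, set against B3LYP-D3(BJ)/def2-SVP, ωB97M-V/def2-TZVP//B3LYP-D3(BJ)/def2-SVP moves the barrier, counted from the minimum at the reactant end of the path, by 0.0 kcal/mol, which counts as about the same, both in electronic energy in the gas phase.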